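`CC(=O)OCC/[C:9]([CH2:6]COC(C)=O)=[O+:1]/[O-:5]>>CC(=O)OCC/[C:9](=[CH:6]/COC(C)=O)[O:1][OH:5]`

`c1coc(C/[C:9](=[O+:1]/[O-:5])[CH2:6]c2ncco2)n1>>c1coc(C/[C:9]([O:1][OH:5])=[CH:6]/c2ncco2)n1`

The two reactions drawn here belong to one class: read from left to right, each is a 1,4-shift of a hydrogen from the syn alkyl group of a carbonyl oxide to its end oxygen.

What stays the same in both reactions is the working end of the molecule. In the acetoxymethyl member and in the oxazol-2-yl member alike, C9 is the carbon of a carbonyl oxide: it is double-bonded to O1, which bears the positive charge, and O1 is bonded to O5, the end oxygen, which bears the negative charge. C6 is a methylene carbon attached to C9, and H6 is one of its two hydrogens. The H6-C6 bond breaks and the H6-O5 bond forms. As drawn, C9-O1 drops to a single bond and C6-C9 rises to a double bond. The one group that is changed stands directly on C6, the carbon whose bond to H6 breaks. In the acetoxymethyl member, that group is a methylene carrying the oxygen of an acetate ester. In the oxazol-2-yl member, it is an oxazole ring attached through its carbon at position two. That ring has five members, one oxygen and one nitrogen among them, and the attached carbon lies between those two. The same group also stands on the second arm of C9, one carbon out from C9, and no bond of that arm forms or breaks. Each product is a vinyl hydroperoxide: C9 carries O1, O1 carries O5, and O5 carries the former H6, while C6 keeps one hydrogen and its group.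

A gap is called only where it is larger than 1.0 kcal/mol; the kind of energy and the medium stay the same throughout: electronic energy, in the gas phase; the two barriers have the same kind of zero: the reactant at its lowest located minimum; each structure is the one optimised at B3LYP-D3(BJ)/def2-SVP, whatever the level of its energy.

For the acetoxymethyl member the barrier at B3LYP-D3(BJ)/def2-SVP is 17.3 kcal/mol, for the oxazol-2-yl member it is 20.1 kcal/mol, a gap of 2.8 kcal/mol with the acetoxymethyl member as the lower.

At ωB97M-V/def2-TZVP one finds a barrier of 16.8 kcal/mol for the acetoxymethyl member and of 20.4 kcal/mol for the oxazol-2-yl member; the acetoxymethyl member's is the lower by 3.6 kcal/mol.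

The acetoxymethyl member's barrier moves by -0.5 kcal/mol from B3LYP-D3(BJ)/def2-SVP to ωB97M-V/def2-TZVP, the oxazol-2-yl member's by +0.3 kcal/mol; the oxazol-2-yl member's barrier less the acetoxymethyl member's makes a gap of +2.8 kcal/mol before the change and of +3.6 kcal/mol after, a move of 0.8 kcal/mol.

Among 82 counted pairs that 38 reactions of the class form, by size, the median move is 0.4 kcal/mol for a barrier and 0.7 kcal/mol for a gap, and eight gaps of ten move by 1.2 kcal/mol or less; counted over the 54 pairs whose gap is called at B3LYP-D3(BJ)/def2-SVP: the same order at ωB97M-V/def2-TZVP in 50, the other order in none, too close to call in 4; this pair is among those counted.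

For a further pair of this class, what the gap is at B3LYP-D3(BJ)/def2-SVP serves as the estimate at ωB97M-V/def2-TZVP, and eight of ten stay within 1.2 kcal/mol of that; a single barrier moves no further here than a gap: 0.4 kcal/mol in the median against 0.7 kcal/mol; none of these numbers says how accurate either level is.

This pair's gap moves by 0.8 kcal/mol, within the allowance of 1.2 kcal/mol; the acetoxymethyl member has the lower barrier at B3LYP-D3(BJ)/def2-SVP and at ωB97M-V/def2-TZVP alike: the order holds.

How often such an estimate holds was counted on some computed cases of the class; for further cases it may hold less often.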